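Let us look at the drawing before anything else. The reactant is `c1ncon1`, a five-membered ring holding two carbons, two nitrogens and one oxygen. With labels it reads `c1no[cH:4][n:7]1`. C4 is a ring carbon that carries the hydrogen H4. On one side of C4 sits the ring oxygen, on the other the ring nitrogen N7, which bears no hydrogen. What has to happen to reach `c1n[o+][c-:4][nH:7]1`? Two things only. C4-H4 breaks. N7-H4 forms. C4 and N7 are direct neighbours in the ring, so the three reacting atoms make a three-membered ring at the transition state. In the product as drawn, C4 carries a negative formal charge and the oxygen a positive one.

What would you expect from the structures alone? A forecaster who saw no number reasoned that the hydrogen would swing across the edge between carbon and nitrogen. It reasoned that one and the same hydrogen is involved in both changes, so the two bonds should change together. For the same cause it expected a single saddle with no intermediate. The forecaster argued that the product should lie well above the reactant, with a divalent carbon supported only by the neighbouring lone pairs. It held that the hydrogen would be poorly bonded to either partner at the saddle, so the shift should be costly. The forecaster thought that the lone pair on N7 and the oxygen beside C4 would help but could not make the step cheap. From the expected climb it inferred that the hydrogen should already stand closer to N7 at the saddle.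

Now we walk the path, and two conventions come along. On energies: unless something else is named, an energy here is an electronic energy at B3LYP-D3(BJ)/def2-SVP in the gas phase, and a barrier is counted from the minimum at the reactant end of the path. On bonding: by bond order is meant the Wiberg bond order in the IAO basis.

Where does H4 stand at our opening stop on the reactant side? Keep your eye on both of its contacts: 22% into the stretch of the path in which the bonds change, the electronic energy at B3LYP-D3(BJ)/def2-SVP in the gas phase stands at 67.4 kcal/mol above the minimum at the reactant end of the path; N7-H4 is 1.47 Å long (bond order 0.15), C4-H4 is 1.20 Å long (0.74).

How high is the top? For the saddle the calculation gives a 77.2 kcal/mol barrier in electronic energy above the minimum at the reactant end of the path at B3LYP-D3(BJ)/def2-SVP in the gas phase. On the same geometry a second method gives a 75.9 kcal/mol barrier in electronic energy above the minimum at the reactant end of the path at ωB97M-V/def2-TZVP//B3LYP-D3(BJ)/def2-SVP in the gas phase. On the height, the blind forecast of 62.0 kcal/mol for the barrier in electronic energy above the minimum at the reactant end of the path at B3LYP-D3(BJ)/def2-SVP in the gas phase came out 15.2 kcal/mol too low.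

And where on the path does that top lie? By the calculation, the transition state comes at 46% of the stretch of the path in which the bonds change. On its position, the blind forecast that the transition state would be late does not hold: judged by how far the bond changes have come, the transition state is central.

Now move on toward the product side and look again at the same two contacts of H4: 70% into the stretch of the path in which the bonds change, the electronic energy at B3LYP-D3(BJ)/def2-SVP in the gas phase stands at 68.4 kcal/mol above the minimum at the reactant end of the path; N7-H4 is 1.11 Å long (bond order 0.68), C4-H4 is 1.48 Å long (0.18).

Is there any resting place on the way? On the shape of the path, the blind forecast that the path would run in one stage holds: the path has a single stage.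

That leaves the sequence of the two bonds. The calculation finds that C4-H4 is half changed at 46% of the stretch of the path in which the bonds change, and that N7-H4 is half changed at 49% of that stretch. On the sequence, the blind forecast that the two bonds would change together along the path is left without a verdict here.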